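`C/[N:7]=[N+:1](\C)[N-:9]C(=O)C(F)(F)F.Br[C:6]#[CH:3]>>C[N:7]1[N:1](C)[N:9](C(=O)C(F)(F)F)[CH:3]=[C:6]1Br`

`C/[N:7]=[N+:1](\C)[N-:9]c1ccccc1.Br[C:6]#[CH:3]>>C[N:7]1[N:1](C)[N:9](c2ccccc2)[CH:3]=[C:6]1Br`

The pair shown is made of two reactions of a single class: from left to right as drawn, a 1,3-dipolar cycloaddition of an azimine to an alkyne each time.

Both members start from the same alkyne, with bromine on C6 and hydrogen on C3, and from the same three-nitrogen chain in the azimine partner: N7 bears a methyl group and is double-bonded to N1, N1 bears a methyl group and a positive formal charge, and N9 bears a negative formal charge. On the right-hand side of each reaction stands a single molecule, a ring of five atoms, N7, N1, N9, C3 and C6, drawn with no formal charges. Two bonds are new there, N7-C6 and N9-C3. No pair of atoms bonded on the left-hand side is parted on the right-hand side; what is gone is one bond of a multiple link in two places: N7-N1, double on the left, is single on the right, and C6-C3, triple on the left, is double on the right. The one group that is changed stands on N9: a trifluoroacetyl group, attached through its carbonyl carbon, in the trifluoroacetyl member, and a phenyl group, attached through a ring carbon, in the phenyl member. On both sides of each reaction the group sits directly on N9, an atom that takes up one of the new bonds.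

Reaction energies are ranked with their signs, the more negative being the lower, and not ranked at 1.0 kcal/mol or less apart; the reaction energies compared are electronic ones, for the gas phase; a reaction energy is, for both members, the difference between the separate, relaxed molecules of the two sides, left-hand side subtracted from right-hand side; reactants and products keep the structures optimised at B3LYP-D3(BJ)/def2-SVP, at whichever level their energy is computed. At B3LYP-D3(BJ)/def2-SVP the reaction energy of the trifluoroacetyl member is -69.0 kcal/mol and that of the phenyl member -71.4 kcal/mol: a difference of 2.4 kcal/mol, and the phenyl member lies lower. For the reaction energy at B3LYP-D3(BJ)/def2-TZVP the calculation returns -58.9 kcal/mol for the trifluoroacetyl member and -62.5 kcal/mol for the phenyl member: a difference of 3.6 kcal/mol, and the phenyl member lies lower. The difference, the phenyl member's reaction energy less the trifluoroacetyl member's, is what a formal exchange would cost or give: the phenyl member's reaction forwards together with the trifluoroacetyl member's backwards. Putting B3LYP-D3(BJ)/def2-TZVP in place of B3LYP-D3(BJ)/def2-SVP shifts the trifluoroacetyl member's reaction energy by +10.1 kcal/mol and the phenyl member's by +8.9 kcal/mol; that takes the difference from -2.4 kcal/mol to -3.6 kcal/mol: a change of 1.2 kcal/mol. In this class, where 570 pairs of 377 reactions are counted, by size, reaction energies shift by 9.5 kcal/mol in the median and differences change by 1.1 kcal/mol; eight in ten differences change by no more than 1.8 kcal/mol; a lower member is named at B3LYP-D3(BJ)/def2-SVP in 447 pairs; at B3LYP-D3(BJ)/def2-TZVP that member stays lower in 411, gives way in none, and the call is too close in 36; this pair was itself counted. In the case of one more pair from this class, estimate the difference at B3LYP-D3(BJ)/def2-TZVP by the one at B3LYP-D3(BJ)/def2-SVP; eight times out of ten the two lie within 1.8 kcal/mol; the ranking is kept in 411 of 447 ranked pairs; the 1.1 kcal/mol of a difference compares with 9.5 kcal/mol for a reaction energy on its own: at least double; the accuracy of either level is not what these counts test. This pair's own difference changes by 1.2 kcal/mol between the two settings, within the rule's 1.8 kcal/mol; the phenyl member stays the lower member, at B3LYP-D3(BJ)/def2-SVP and at B3LYP-D3(BJ)/def2-TZVP.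

How often such an estimate holds was counted on some computed cases of the class; for further cases it may hold less often.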